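Student: In the rearrangement `C/[CH:2]=[C:4](/N)[C:3](=[O:7])[NH:8]C>>C[C@@H:2]([C:4](N)=[C:3]=[O:7])[NH:8]C`, how does the methylamino nitrogen get from the carbonyl carbon over to the alkene carbon, and how high is the hill?

Tutor: Let us begin at the reactant end, with `C/[CH:2]=[C:4](/N)[C:3](=[O:7])[NH:8]C` exactly as it is drawn. N8 is the amide nitrogen. It carries a methyl group and a hydrogen, and it is bonded to the carbonyl carbon C3, which holds O7 by a double bond. C3 is bonded to C4, the carbon that bears the free amino group, and C4 is joined by a double bond to C2, the alkene carbon with a methyl group and a hydrogen.

Now look at the product, `C[C@@H:2]([C:4](N)=[C:3]=[O:7])[NH:8]C`. There N8 sits on C2, which has become a stereocentre with four single bonds, and C3 has only two neighbours, C4 and O7, each joined to it by a double bond. Reading one drawing against the other gives the list of changes. N8-C2 forms. N8-C3 breaks. C4-C2 drops to a single bond. C3-C4 rises to a double bond. The atoms N8, C3, C4 and C2 make up a ring of four atoms in the transition state.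

That leaves questions which the drawings do not answer. Where on the path does the transition state lie? How far has each of the two bonds to N8 come there? How high is the barrier? We walk along the path and look.

Two conventions come in here. For everything on energy, the level is B3LYP-D3(BJ)/def2-SVP in the gas phase and the energies are given in electronic energy, unless something else is named; a barrier is counted from the minimum at the reactant end of the path. For everything on bonding, the bond orders are of Wiberg's kind, in the IAO basis and the charges are IAO charges.

Our opening stop lies on the reactant side of the path, and the things to look at are the distance from N8 to C2 and the amide bond from N8 to C3. The calculation finds that 24% into the stretch of the path in which the bonds change, the electronic energy at B3LYP-D3(BJ)/def2-SVP in the gas phase stands at 28.1 kcal/mol above the minimum at the reactant end of the path; N8-C2 is 2.56 Å long (bond order 0.03), N8-C3 is 1.43 Å long (1.03).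

Where is the top? According to the calculation, the transition state comes at 48% of the stretch of the path in which the bonds change, and judged by how far the bond changes have come, the transition state is central. For the two bonds to N8 it finds that at the transition state, N8-C2 is further along than N8-C3. Does anything interrupt the walk, such as an intermediate? In the calculation, the path has a single stage.

For the height of the top, the calculation gives a barrier of 61.4 kcal/mol in electronic energy above the minimum at the reactant end of the path at B3LYP-D3(BJ)/def2-SVP in the gas phase. With the energy taken again on the same geometries, it gives a barrier of 62.0 kcal/mol in electronic energy above the minimum at the reactant end of the path at ωB97M-V/def2-TZVP//B3LYP-D3(BJ)/def2-SVP in the gas phase.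

Next we go over to the product side and look at the same two bonds again, N8 to C2 and N8 to C3. The calculation finds that 75% into the stretch of the path in which the bonds change, the electronic energy at B3LYP-D3(BJ)/def2-SVP in the gas phase stands at 38.6 kcal/mol above the minimum at the reactant end of the path; N8-C2 is 1.49 Å long (bond order 0.94), N8-C3 is 1.88 Å long (0.41).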